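The forecaster could see the structures on both sides of the arrow and the list of bonds that change, along with the level, the medium and what was asked. It could see no number of the calculation: no length, no bond order, no energy.

What is drawn is this: `CN[CH:1]=[O:3].C[C:9](=O)[CH:6](C)[CH3:4]>>C[CH:6]=[CH2:4].CN[CH:1]([OH:3])[C:9](C)=O`. Partner A is `C[C:9](=O)[CH:6](C)[CH3:4]`, which bears C4, C6, H4 and C9, and partner B is `CN[CH:1]=[O:3]`, which bears C1 and O3. Partner A is a ketone: C9 carries the carbonyl oxygen and a methyl group, and it is joined to C6, which bears a methyl group of its own and C4. Partner B has a methylamino group on C1, and C1 is doubly bonded to O3.

Which bonds are involved? Two bonds break, C6-C9 and C4-H4. Two bonds form, C9-C1 and H4-O3. C6-C4 rises to a double bond, and C1-O3 drops to a single bond. Going round, H4, C4, C6, C9, C1 and O3 make up a ring of six atoms at the transition state. The acetyl group moves from C6 to C1, and H4 moves from C4 to O3. C4 and C6 leave in propene, and C1 ends up bearing the hydroxyl group, the methylamino group and the acetyl group.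

How hard should this step be? The forecaster reasoned that the step would have to pay for a strong carbon-carbon single bond and for a carbon-hydrogen bond. It reasoned that the return would be one new carbon-carbon bond and one hydroxyl bond. It judged that the products would not be a strongly stabilised pair. The step should therefore be clearly uphill, and the transition state should sit on the late side. The forecaster expected a barrier in the range of fragmentations of saturated carbon frameworks. It expected both breaking bonds to be well stretched and the forming bonds to be fairly developed.

How far do the breaking bonds stretch? Take the carbon-carbon bond that breaks: the calculation has C6-C9 measuring 1.53 Å at the reactant end of the path and C6-C9 measuring 2.10 Å at the transition state. The forecast of 2.15 Å for C6-C9 came out 0.05 Å too long, which counts as a hit.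

For the bond that H4 leaves, the optimised structures give C4-H4 measuring 1.10 Å at the reactant end of the path and C4-H4 measuring 1.31 Å at the transition state. The forecast of 1.45 Å for C4-H4 came out 0.14 Å too long.

What do the new bonds look like on the way? The path passes through C9-C1 measuring 1.89 Å and H4-O3 measuring 1.26 Å. For comparison there stand C9-C1 measuring 1.54 Å at the product end of the path and H4-O3 measuring 0.97 Å.

What kind of transition state is this? The next measure is bond order, and by bond order is meant the Wiberg bond order in the IAO basis, at B3LYP-D3(BJ)/def2-SVP. The forming bonds show a bond order of 0.51 for C9-C1 at the transition state and a bond order of 0.39 for H4-O3. The breaking bonds show a bond order of 0.39 for C6-C9 and a bond order of 0.48 for C4-H4. The two bonds that change in order show a bond order of 1.33 for C6-C4 and a bond order of 1.27 for C1-O3. For the bonds that form, C9-C1 stands at 55% of its change in bond order, and H4-O3 stands at 47% of its change in bond order. For the bonds that break, C6-C9 stands at 60% of its change in bond order, and C4-H4 stands at 51% of its change in bond order. At the transition state, C6-C9 and C9-C1 are about equally far along, and at the transition state, C4-H4 and H4-O3 are about equally far along. On average the four forming and breaking bonds stand at 53% of their change in bond order at the transition state, with a synchronicity of 0.95 at the transition state. The blind forecast that the transition state would be late does not hold: the transition state is central.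

Which pairing of frontier orbitals is the closer one? The gap from the HOMO of partner B to the LUMO of partner A at B3LYP-D3(BJ)/def2-SVP, 6.6 eV, is smaller than the gap from the HOMO of partner A to the LUMO of partner B at B3LYP-D3(BJ)/def2-SVP, 7.4 eV.

What remains is the cost in energy. What follows is electronic energy at ωB97M-V/def2-TZVP on geometries from B3LYP-D3(BJ)/def2-SVP in the gas phase wherever nothing else is named, with each barrier counted from the complex of the two partners. The step carries a 32.4 kcal/mol reaction energy in electronic energy between the minima at the two ends of the path at ωB97M-V/def2-TZVP//B3LYP-D3(BJ)/def2-SVP in the gas phase.

Next is the price of bending the two partners into their saddle-point shapes. The electronic distortion energy of partner B at B3LYP-D3(BJ)/def2-SVP in the gas phase, 25.0 kcal/mol, is smaller than that of partner A, 74.4 kcal/mol.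

The last question is the barrier itself. The barrier in electronic energy above the complex of the two partners in the gas phase, always with the saddle point and the minima on both sides as optimised at B3LYP-D3(BJ)/def2-SVP, comes to 87.9 kcal/mol at B3LYP-D3(BJ)/def2-SVP, 92.9 kcal/mol at M06-2X/def2-TZVP and 95.1 kcal/mol at ωB97M-V/def2-TZVP. The blind forecast of 55.0 kcal/mol for the barrier in electronic energy above the complex of the two partners at ωB97M-V/def2-TZVP//B3LYP-D3(BJ)/def2-SVP in the gas phase came out 40.1 kcal/mol too low.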